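`CC(C)O[C:3]1=[C:10](C#N)[C:9](=[O:1])[C:6](=[O:5])[O:7]1`

Notes to self. Start with what sits where. The reactant has a five-membered ring holding one oxygen. C3 carries the isopropoxy group and is bonded to the ring oxygen O7. C10 is its double-bond neighbour and carries the cyano group. C9 and C6 are adjacent carbonyl carbons, with O1 on C9 and O5 on C6, and C6 closes the ring onto O7.

The reaction as drawn: `CC(C)O[C:3]1=[C:10](C#N)[C:9](=[O:1])[C:6](=[O:5])[O:7]1>>CC(C)O[C:3]([C:10](C#N)=[C:9]=[O:1])=[O:7].[C-:6]#[O+:5]`

The step drawn here, read from left to right, is a loss of carbon monoxide from a furan-2,3-dione to an alpha-oxoketene.

Two bonds break, O7-C6 and C6-C9, and C6 leaves with O5. In the drawing, C9-C10 rises to a double bond, C10-C3 drops to a single bond, O7-C3 rises to a double bond and C6-O5 rises to a triple bond. That leaves an ester group on C3 and a ketene at C9.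

From the structures alone, one would expect help from two groups. The forecaster thought the cyano group on C10 would lower both the transition state and the ketene. It reasoned that the isopropoxy group on C3 would help by giving an ordinary ester. The forecaster judged that opening the ring would give back little energy, and it expected this to work against the two helpers. For the overall energy, the forecaster reasoned that carbon monoxide and the new ester would be stable gains. It thought the ketene and the lost bond between the carbonyl carbons would count against them. It expected the balance to leave the reaction downhill.

Now the height of the climb. For everything below, the level is ωB97M-V/def2-TZVP//B3LYP-D3(BJ)/def2-SVP in the gas phase, the energies are given in electronic energy and a barrier is counted from the reactant at its lowest located minimum, unless something else is named. The calculation finds a barrier that comes to 18.9 kcal/mol above the reactant at its lowest located minimum, in electronic energy at ωB97M-V/def2-TZVP//B3LYP-D3(BJ)/def2-SVP in the gas phase. On the height of the saddle point, the blind forecast of 29.0 kcal/mol for the barrier in electronic energy above the reactant at its lowest located minimum at ωB97M-V/def2-TZVP//B3LYP-D3(BJ)/def2-SVP in the gas phase proved 10.1 kcal/mol too high.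

Next comes the zero-point term, and the step shows a barrier that comes to 16.3 kcal/mol above the reactant at its lowest located minimum, in electronic energy with zero-point energy at ωB97M-V/def2-TZVP//B3LYP-D3(BJ)/def2-SVP in the gas phase.

The enthalpy of activation is the enthalpy difference between saddle point and reactant, which adds thermal motion at the given temperature to the zero-point energy. For this kind of energy the step has a barrier that comes to 17.0 kcal/mol above the reactant at its lowest located minimum, in enthalpy at ωB97M-V/def2-TZVP//B3LYP-D3(BJ)/def2-SVP in the gas phase.

Free energy comes after that, with a barrier that comes to 15.0 kcal/mol above the reactant at its lowest located minimum, in free energy (harmonic, 1 atm) at ωB97M-V/def2-TZVP//B3LYP-D3(BJ)/def2-SVP in the gas phase. Treating the low modes separately gives a barrier that comes to 15.4 kcal/mol above the reactant at its lowest located minimum, in free energy (low modes after Grimme, 1 atm) at ωB97M-V/def2-TZVP//B3LYP-D3(BJ)/def2-SVP in the gas phase. The other standard state brings a barrier that comes to 15.0 kcal/mol above the reactant at its lowest located minimum, in free energy (harmonic, 1 M) at ωB97M-V/def2-TZVP//B3LYP-D3(BJ)/def2-SVP in the gas phase, and with the low modes treated separately, a barrier that comes to 15.4 kcal/mol above the reactant at its lowest located minimum, in free energy (low modes after Grimme, 1 M) at ωB97M-V/def2-TZVP//B3LYP-D3(BJ)/def2-SVP in the gas phase.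

Now where the step leads. The path ends with a reaction energy of 3.9 kcal/mol between the minima at the two ends of the path, in electronic energy at ωB97M-V/def2-TZVP//B3LYP-D3(BJ)/def2-SVP in the gas phase. The geometry level has a reaction energy of 11.0 kcal/mol between the minima at the two ends of the path, in electronic energy at B3LYP-D3(BJ)/def2-SVP in the gas phase. The separated products show a reaction energy of 7.1 kcal/mol between the separate, relaxed molecules of the two sides, in electronic energy at ωB97M-V/def2-TZVP//B3LYP-D3(BJ)/def2-SVP in the gas phase. The blind forecast of -4.0 kcal/mol for the reaction energy in electronic energy between the separate, relaxed molecules of the two sides at ωB97M-V/def2-TZVP//B3LYP-D3(BJ)/def2-SVP in the gas phase proved 11.1 kcal/mol too low.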